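We stand at the reactant end of the path, with the drawn structures on the board: `Fc1cccc(=[S:9])[nH:8]1.[OH2:7]>>Fc1cccc([SH:9])[n:8]1.[OH2:7]`. On the left of the arrow we have two molecules. The first has a six-membered ring with one nitrogen in it and a fluorine on one ring carbon. N8 carries H8, and it is bonded both to the carbon that bears the fluorine and to the carbon that bears S9. S9 stands on its carbon by a double bond and carries no hydrogen. The second molecule is water, with O7 carrying H7 and one further hydrogen. On the right of the arrow, S9 carries the former H7, N8 carries no hydrogen, and the former H8 is now on O7. Reading the two sides against each other, we need four changes: H8-N8 and O7-H7 break, while H8-O7 and S9-H7 form. So O7 gives up one hydrogen and takes up another. As drawn, from left to right, this step is a tautomerisation by a 1,3-proton shift over one relay molecule.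

What the board leaves open is how high the path goes, where its highest point lies and in what sequence the four bonds change. For those questions we turn to the calculation. A word on the numbers: what follows is electronic energy at B3LYP-D3(BJ)/ma-def2-SVP (with p functions on hydrogen) in a conductor-like polarizable continuum model of water wherever nothing else is named, with each barrier counted from the complex of the two partners; the geometries were optimised in that medium too. By bond order is meant the Wiberg bond order in the IAO basis.

We look at H8 on N8 and H7 on O7, and at O7 and S9, the two atoms that receive them. Once 1% of the stretch of the path in which the bonds change lies behind, the electronic energy at B3LYP-D3(BJ)/ma-def2-SVP (with p functions on hydrogen) in a conductor-like polarizable continuum model of water has come to 1.1 kcal/mol above the complex of the two partners; H8-O7 measures 1.66 Å (bond order 0.14), S9-H7 measures 2.12 Å (0.15), H8-N8 measures 1.05 Å (0.74), O7-H7 measures 0.99 Å (0.74).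

Where along that stretch does the transition state lie? 49% of the stretch of the path in which the bonds change lies before the transition state. And how high is that point? The calculation gives a barrier above the complex of the two partners, in electronic energy at B3LYP-D3(BJ)/ma-def2-SVP (with p functions on hydrogen) in a conductor-like polarizable continuum model of water that comes to 12.1 kcal/mol. Right beside it stands a barrier above the complex of the two partners, in electronic energy at ωB97M-V/def2-TZVP//B3LYP-D3(BJ)/ma-def2-SVP (with p functions on hydrogen) in a conductor-like polarizable continuum model of water that comes to 12.7 kcal/mol.

How far have the four bonds come at the transition state? Early or late is judged here by the bond orders: on average the four forming and breaking bonds have come 59% of their way at the transition state (early under 40%, late over 60%), which makes it central; the place on the way, in per cent of the stretch, is a second measure.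

Do the four bonds change together or one after the other? Along the path O7-H7 lags behind H8-N8, and along the path H8-N8 changes before S9-H7. For the two bonds on H8, along the path H8-N8 and H8-O7 change together. The path has a single stage.

We turn now to the former H8 on O7 and the former H7 on S9. Once 99% of the stretch of the path in which the bonds change lies behind, the electronic energy at B3LYP-D3(BJ)/ma-def2-SVP (with p functions on hydrogen) in a conductor-like polarizable continuum model of water has come to 4.4 kcal/mol above the complex of the two partners; H8-O7 measures 0.99 Å (bond order 0.74), S9-H7 measures 1.37 Å (0.88), H8-N8 measures 1.79 Å (0.13), O7-H7 measures 1.81 Å (0.09). The calculation finds a 3.2 kcal/mol reaction energy between the minima at the two ends of the path, in electronic energy at B3LYP-D3(BJ)/ma-def2-SVP (with p functions on hydrogen) in a conductor-like polarizable continuum model of water.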